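`C[C:7](=O)[O:4]/[C:8](C)=[CH:3]\[C:9](c1ccoc1)=[O:1]>>C[C:7](=O)[O:1]/[C:9](c1ccoc1)=[CH:3]\[C:8](C)=[O:4]`

`C[C:7](=O)[O:4]/[C:8](C)=[CH:3]\[C:9](C(F)F)=[O:1]>>C[C:7](=O)[O:1]/[C:9](C(F)F)=[CH:3]\[C:8](C)=[O:4]`

Read from left to right, both reactions drawn here are of one class: each is a 1,5-shift of an acyl group between the two oxygens of an enol ester of a 1,3-dicarbonyl compound.

Both reactions share one reacting frame. An acetyl group, with C7 as its carbonyl carbon, is bound through O4 to C8; C8 also bears a methyl group and is double-bonded to C3, and C3 is single-bonded to the ketone carbon C9, which carries O1. In both reactions the new bond O1-C7 forms and O4-C7 breaks. Within the frame, C9-C3 rises to a double bond, C8-O4 rises to a double bond, O1-C9 drops to a single bond and C3-C8 drops to a single bond. The one group that is changed stands on C9: the 3-furyl member has a 3-furyl group there, and the difluoromethyl member a difluoromethyl group. The 3-furyl group is a five-membered ring of four carbon atoms and one oxygen atom; the difluoromethyl group is one carbon atom bearing two fluorine atoms and one hydrogen atom. C9 is directly bonded to O1, the oxygen of the forming bond, and is itself in neither O1-C7 nor O4-C7. Each product is again an enol ester: the acetyl group is bound through O1 to C9, which bears the changed group, and C8 is the carbonyl carbon of a methyl ketone with O4 as its oxygen.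

Both kinds of energy are asked on one set of geometries, optimised at B3LYP-D3(BJ)/def2-SVP, with the harmonic frequencies from there; the level B3LYP-D3(BJ)/def2-SVP and the gas phase hold for every barrier here; at 1.0 kcal/mol or less a gap counts as too close to call; either member's barrier starts from the reactant at its lowest located minimum; zero-point-corrected means that the zero-point energy of the harmonic vibrations is added to the electronic energy.

In electronic energy the barrier is 12.1 kcal/mol for the 3-furyl member and 13.1 kcal/mol for the difluoromethyl member; at 1.0 kcal/mol apart the two are too close to call.

The 3-furyl member's barrier stands at 11.5 kcal/mol and the difluoromethyl member's at 12.7 kcal/mol in the zero-point-corrected energy: the 3-furyl member has the lower one, by 1.2 kcal/mol.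

Going from electronic energy to the zero-point-corrected energy, the barrier of the 3-furyl member moves by -0.6 kcal/mol, that of the difluoromethyl member by -0.4 kcal/mol; the difluoromethyl member's barrier less the 3-furyl member's makes a gap of +1.0 kcal/mol before the change and of +1.2 kcal/mol after, a move of 0.2 kcal/mol.

Among 311 counted pairs that 235 reactions of the class form, the median size of a barrier's move is 0.6 kcal/mol, that of a gap's move 0.2 kcal/mol; 0.3 kcal/mol or less holds for eight of ten gaps; of the 175 pairs whose gap is called in electronic energy, the order is kept in the zero-point-corrected energy by 168, turned round by none and too close to call for 7; this pair is one of those counted.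

Turning to a further pair of the class, what the gap is in electronic energy serves as the estimate in the zero-point-corrected energy, and 0.3 kcal/mol is what eight of ten keep within; a single barrier is another matter: its median move, 0.6 kcal/mol, is at least twice the gap's, 0.2 kcal/mol; none of these numbers says how accurate the harmonic treatment is.

Worked on this pair: a move of 0.2 kcal/mol, within the 0.3 kcal/mol that eight of ten keep; in electronic energy the two are too close to call; in the zero-point-corrected energy the 3-furyl member has the lower barrier.

How often such an estimate holds was counted on some computed cases of the class; for further cases it may hold less often.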